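Begin with what is drawn: `CCC[C:2](=O)[N:4](C)/[C:6](C)=[N:1]/CC>>CCC[C:2](=O)[N:1](CC)/[C:6](C)=[N:4]/C`. On the left, N4 carries three things: the acyl carbon C2, a methyl group and C6. C2 bears the carbonyl oxygen and a propyl chain. C6 bears a methyl group and is double-bonded to N1, and N1 carries an ethyl group. On the right, C2 stands on N1, which keeps its ethyl group, while N4 keeps its methyl group and is double-bonded to C6. So C2-N1 forms, C2-N4 breaks, N4-C6 rises to a double bond and C6-N1 drops to a single bond. As drawn, from left to right, this step is a 1,3-shift of an acyl group between the two nitrogens of an amidine.

A barrier for this step is always a barrier at some level, so the level has to be named. The saddle point and the minima on both sides were optimised at B3LYP-D3(BJ)/def2-SVP, and every other level here is a single point on those geometries. What does each change of level do to the barrier? How high is the saddle point at each level? Does the reaction energy keep its sign from level to level? One convention comes ahead of all of these: unless something else is named, an energy here is an electronic energy at B3LYP-D3(BJ)/def2-SVP in the gas phase, and a barrier is counted from the reactant at its lowest located minimum.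

Begin with the level whose name stands closest to the geometry's own. In electronic energy in the gas phase, the change from B3LYP-D3(BJ)/def2-SVP to B3LYP/def2-SVP//B3LYP-D3(BJ)/def2-SVP moves the barrier, counted from the reactant at its lowest located minimum, by 0.8 kcal/mol, which counts as about the same. What happens with another functional and another basis set at once? In electronic energy in the gas phase, the change from B3LYP-D3(BJ)/def2-SVP to M06-2X/def2-TZVP//B3LYP-D3(BJ)/def2-SVP raises the barrier, counted from the reactant at its lowest located minimum, by 3.4 kcal/mol. And with a third functional, on the basis set of the geometry's own level? In electronic energy in the gas phase, the change from B3LYP-D3(BJ)/def2-SVP to PBE0-D3(BJ)/def2-SVP//B3LYP-D3(BJ)/def2-SVP lowers the barrier, counted from the reactant at its lowest located minimum, by 1.9 kcal/mol. Now keep that functional and change the basis set. In electronic energy in the gas phase, the change from B3LYP-D3(BJ)/def2-SVP to PBE0-D3(BJ)/def2-TZVP//B3LYP-D3(BJ)/def2-SVP lowers the barrier, counted from the reactant at its lowest located minimum, by 1.5 kcal/mol. One level remains to be asked about. In electronic energy in the gas phase, the change from B3LYP-D3(BJ)/def2-SVP to ωB97X-D/def2-TZVP//B3LYP-D3(BJ)/def2-SVP moves the barrier, counted from the reactant at its lowest located minimum, by 0.1 kcal/mol, which counts as about the same.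

Those were differences, and the heights come next. How high is the saddle point in each case? In the calculation, the barrier in electronic energy above the reactant at its lowest located minimum in the gas phase, always with the saddle point and the minima on both sides as optimised at B3LYP-D3(BJ)/def2-SVP, comes to 30.3 kcal/mol at B3LYP-D3(BJ)/def2-SVP, 31.1 kcal/mol at B3LYP/def2-SVP, 33.7 kcal/mol at M06-2X/def2-TZVP, 28.4 kcal/mol at PBE0-D3(BJ)/def2-SVP, 28.8 kcal/mol at PBE0-D3(BJ)/def2-TZVP and 30.2 kcal/mol at ωB97X-D/def2-TZVP.

That leaves the two amidines themselves, and the sign question. The step has a reaction energy of -0.5 kcal/mol in electronic energy between the separate, relaxed molecules of the two sides at B3LYP-D3(BJ)/def2-SVP in the gas phase. Beside it stands a reaction energy of 0.7 kcal/mol in electronic energy between the separate, relaxed molecules of the two sides at B3LYP/def2-SVP//B3LYP-D3(BJ)/def2-SVP in the gas phase. Next come a reaction energy of -0.5 kcal/mol in electronic energy between the separate, relaxed molecules of the two sides at M06-2X/def2-TZVP//B3LYP-D3(BJ)/def2-SVP in the gas phase and a reaction energy of -0.4 kcal/mol in electronic energy between the separate, relaxed molecules of the two sides at PBE0-D3(BJ)/def2-SVP//B3LYP-D3(BJ)/def2-SVP in the gas phase. The remaining two are a reaction energy of -0.2 kcal/mol in electronic energy between the separate, relaxed molecules of the two sides at PBE0-D3(BJ)/def2-TZVP//B3LYP-D3(BJ)/def2-SVP in the gas phase and a reaction energy of -0.4 kcal/mol in electronic energy between the separate, relaxed molecules of the two sides at ωB97X-D/def2-TZVP//B3LYP-D3(BJ)/def2-SVP in the gas phase.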